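Bonds to make and break in `OC[c:7]1nc[cH:3][n:2][n:5]1.CC(C)(OC(F)(F)F)[C:1]#[CH:9]>>CC(C)(OC(F)(F)F)[c:1]1[c:7](CO)nc[cH:3][cH:9]1.[N:2]#[N:5]`: C7-C1 and C3-C9 form, C7-N5 and N2-C3 break. As drawn, from left to right, this step is a Diels-Alder reaction of a triazine or pyridazine with an alkyne in which dinitrogen leaves in the same kinetic step. From the saddle point the path followed at this level leads down to the aromatic ring and dinitrogen and passes the bicyclic adduct's geometry without stopping at a minimum. The triazine `OC[c:7]1nc[cH:3][n:2][n:5]1` is a six-membered ring of three carbons and three nitrogens. Going round from C7, the ring atoms are N5, N2, C3, an unlabelled carbon and an unlabelled nitrogen, and that nitrogen closes back onto C7. C7 carries a hydroxymethyl group, and C3 carries a hydrogen. N5 and N2 are neighbours and carry nothing beyond their ring bonds. C7 and C3 stand opposite each other across the ring, with N5 and N2 on one side and the two unlabelled atoms on the other. The alkyne `[CH:9]#[C:1]C(C)(C)OC(F)(F)F` is terminal, with its triple bond joining C1 and C9. C9 carries a hydrogen. C1 carries a quaternary carbon that bears two methyl groups and a trifluoromethoxy group, bonded through its oxygen. What is new in `CC(C)(OC(F)(F)F)[c:1]1[cH:9][cH:3]cn[c:7]1CO` is a pyridine ring made of C1, C7, the unlabelled nitrogen, the unlabelled carbon, C3 and C9, with the hydroxymethyl group on C7 right next to the quaternary carbon on C1 and a hydrogen on each of C3 and C9. N5 and N2 end up bonded only to each other, as `N#N`. Electronic energies in the gas phase, barriers from the separated molecules; both levels on geometries from B3LYP-D3(BJ)/def2-SVP. From B3LYP-D3(BJ)/def2-SVP to ωB97M-V/def2-TZVP this step's barrier goes from 17.7 kcal/mol to 24.7 kcal/mol: by +7.0 kcal/mol. The class's own record, 296 steps computed alike: a median move of +4.1 kcal/mol, eight of ten from +3.0 kcal/mol to +6.4 kcal/mol: this step lies over the upper end of that span. With the median of the class added, the barrier at B3LYP-D3(BJ)/def2-SVP met the one at ωB97M-V/def2-TZVP within 2.3 kcal/mol in eight of ten or more of the counted steps; the same sum and allowance serve for a next step computed alike. The bare distance between this step's two barriers is 7.0 kcal/mol; after the median is added the sum, 21.8 kcal/mol, stands 2.9 kcal/mol away, outside the allowance. This step is one of the 296 steps counted.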